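Looking at `CC[C@]1(C(=O)OC)C[C@H:6]2[C:2](=O)[O:3][C@@H:7]1[CH:1]=[CH:4]2>>O=[C:2]=[O:3].CC[C@]1(C(=O)OC)C[CH:6]=[CH:4][CH:1]=[CH:7]1`, which bonds have to be made and broken between the labelled atoms, and how high is the barrier?

The bonds that break are C6-C2 and C7-O3. As drawn, from left to right, this step is a retro-Diels-Alder loss of carbon dioxide from the bicyclic adduct of a 2-pyrone and an alkene. The reactant is a lactone with C6 and C7 as bridgeheads, and three bridges of two atoms each run between them. The lactone bridge has C2 bonded to C6; C2 carries a carbonyl oxygen and is joined through O3 to C7. The second bridge is the double bond between C1 and C4, with C1 bonded to C7 and C4 bonded to C6. The third bridge is a methylene group on C6 and a quaternary carbon on C7, and that quaternary carbon bears an ethyl group and a methyl ester group. C6, C7, C1 and C4 each bear one hydrogen. The ring through C6, C4, C1, C7, the quaternary carbon and the methylene carbon has six members as drawn. The lactone bridge leaves as carbon dioxide: O3-C2 rises to a double bond, and C2 now bears two double bonds to oxygen. The other product is the cyclohexadiene `CC[C@@]1(C(=O)OC)[CH:7]=[CH:1][CH:4]=[CH:6]C1`. In it, C6-C4 rises to a double bond, C1-C7 rises to a double bond, and C4-C1 drops to a single bond.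

Barriers from the reactant at its lowest located minimum, in electronic energy, in the gas phase, on geometries optimised at B3LYP-D3(BJ)/def2-SVP. -2.3 kcal/mol: by so much this step's barrier moves from B3LYP-D3(BJ)/def2-SVP, 32.3 kcal/mol, to B3LYP-D3(BJ)/def2-TZVP, 30.0 kcal/mol. For that change the class's median is -2.4 kcal/mol over 244 steps computed alike; eight of ten lie between -3.0 kcal/mol and -1.9 kcal/mol; this step lies inside that span. The barrier at B3LYP-D3(BJ)/def2-TZVP of a next step computed alike is estimated by its barrier at B3LYP-D3(BJ)/def2-SVP with the class's median added, give or take 0.6 kcal/mol: of the steps counted, eight of ten or more bear that out. This step's own barriers, 32.3 kcal/mol at B3LYP-D3(BJ)/def2-SVP and 30.0 kcal/mol at B3LYP-D3(BJ)/def2-TZVP, differ by 2.3 kcal/mol; with the median added the sum reads 29.9 kcal/mol and misses by 0.1 kcal/mol: within the allowance. The 244 steps counted include this step. With the geometries unchanged, a better level, ωB97M-V/def2-TZVP, gives this step a barrier of 39.6 kcal/mol.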